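`c1ccc(C[C@@H:7]([CH2:6][CH:2]=[CH2:3])[CH:5]=[CH2:1])cc1`

Six atoms make up the ring at the saddle point of this step, C1, C5, C7, C6, C2 and C3, and all six are labelled in the reaction `c1ccc(C[C@@H:7]([CH2:6][CH:2]=[CH2:3])[CH:5]=[CH2:1])cc1>>c1ccc(C/[CH:7]=[CH:5]\[CH2:1][CH2:3][CH:2]=[CH2:6])cc1`. At the saddle point that ring is a boat.

What can be read from the drawing alone? In the reactant, C7 carries a hydrogen, a benzyl group, the vinyl unit of C5 and C1, and the arm that runs through C6 to C2 and C3. C3-C1 forms and C6-C7 breaks. C2-C6 rises to a double bond, C7-C5 rises to a double bond, C3-C2 drops to a single bond and C5-C1 drops to a single bond.

As drawn, from left to right, this step is a Cope rearrangement.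

A drawing carries no energy, and an energy belongs to a level, so the next thing to pin down is where the geometries come from. The saddle point and the minima on both sides were optimised at B3LYP-D3(BJ)/def2-SVP in gas phase, and each other level here is a single point on those geometries. How high is the barrier at the geometry's own level? What do the other levels give for that saddle point? And how large is each shift?

For the energies that come next, the level is B3LYP-D3(BJ)/def2-SVP in the gas phase, the energies are given in electronic energy and a barrier is counted from the reactant at its lowest located minimum, unless something else is named. The climb from the reactant comes to a 40.5 kcal/mol barrier at B3LYP-D3(BJ)/def2-SVP in the gas phase, in electronic energy, above the reactant at its lowest located minimum.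

Now the other levels, one at a time. The first single point, with another basis set, gives a 40.3 kcal/mol barrier at B3LYP-D3(BJ)/6-31G(d)//B3LYP-D3(BJ)/def2-SVP in the gas phase, in electronic energy, above the reactant at its lowest located minimum. A different functional name and a different basis set come next, with a 42.8 kcal/mol barrier at PBE0-D3(BJ)/def2-TZVP//B3LYP-D3(BJ)/def2-SVP in the gas phase, in electronic energy, above the reactant at its lowest located minimum. The remaining level brings a 48.9 kcal/mol barrier at ωB97X-D/def2-SVP//B3LYP-D3(BJ)/def2-SVP in the gas phase, in electronic energy, above the reactant at its lowest located minimum.

What of the two ends of the step, reactant and product? The geometry's own level gives a -1.3 kcal/mol reaction energy at B3LYP-D3(BJ)/def2-SVP in the gas phase, in electronic energy, between the reactant and the product, each at its lowest located minimum. The next level in the same order gives a -1.5 kcal/mol reaction energy at B3LYP-D3(BJ)/6-31G(d)//B3LYP-D3(BJ)/def2-SVP in the gas phase, in electronic energy, between the reactant and the product, each at its lowest located minimum. The third brings a -0.8 kcal/mol reaction energy at PBE0-D3(BJ)/def2-TZVP//B3LYP-D3(BJ)/def2-SVP in the gas phase, in electronic energy, between the reactant and the product, each at its lowest located minimum. The fourth brings a -1.4 kcal/mol reaction energy at ωB97X-D/def2-SVP//B3LYP-D3(BJ)/def2-SVP in the gas phase, in electronic energy, between the reactant and the product, each at its lowest located minimum.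

That leaves the size of each shift in the barrier, taken against the geometry's own level and in the same order. In electronic energy in the gas phase, the change from B3LYP-D3(BJ)/def2-SVP to B3LYP-D3(BJ)/6-31G(d)//B3LYP-D3(BJ)/def2-SVP moves the barrier, counted from the reactant at its lowest located minimum, by 0.2 kcal/mol: the two values count as about the same. The second single point needs the same check: in electronic energy in the gas phase, the change from B3LYP-D3(BJ)/def2-SVP to PBE0-D3(BJ)/def2-TZVP//B3LYP-D3(BJ)/def2-SVP raises the barrier, counted from the reactant at its lowest located minimum, by 2.3 kcal/mol. One level remains to be asked about: in electronic energy in the gas phase, the change from B3LYP-D3(BJ)/def2-SVP to ωB97X-D/def2-SVP//B3LYP-D3(BJ)/def2-SVP raises the barrier, counted from the reactant at its lowest located minimum, by 8.4 kcal/mol.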